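Before any number, what does the drawing settle? The dipole `CC(C)/[CH:1]=[S+:3]/[O-:4]` carries an isopropyl group on C1, and S3 sits between C1 and O4. The alkene `[CH2:5]=[CH:9]C(=O)N(C)C` carries a dimethylcarbamoyl group on C9, and C5 is a bare methylene end. The reaction as drawn is `CC(C)/[CH:1]=[S+:3]/[O-:4].CN(C)C(=O)[CH:9]=[CH2:5]>>CC(C)[C@H:1]1[S:3][O:4][C@H:9](C(=O)N(C)C)[CH2:5]1`. Two bonds form, C1-C5 and O4-C9, and a five-membered ring closes. C5-C9 drops to a single bond, and so does C1-S3. The second member keeps the same dipole and takes the alkene `[CH2:5]=[CH:9]C1CC1`, with a cyclopropyl group in place of the dimethylcarbamoyl group. The one change sits directly on C9, an atom that gains a bond, and C5 stands next to it.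

What should such a change do to the barrier? The forecaster reasoned that C1 would be the nucleophilic end of the dipole. It expected a conjugated carbonyl acceptor on C9 to drain density from C5 and to lower the empty orbital of the alkene. The forecaster judged that the cyclopropyl group would be at most a weak donor pushing density toward C5, a mismatch for C1. It expected the dimethylcarbamoyl member to have the lower barrier. The forecaster reasoned that the nitrogen lone pair would feed the carbonyl and temper its pull, and it guessed a gap between the two barriers accordingly.

The level is ωB97M-V/def2-TZVP//B3LYP-D3(BJ)/def2-SVP in the gas phase and the energies are given in electronic energy, unless something else is named; a barrier is counted from the separated molecules. Each member's transition state is the exo one; the endo paths are not compared here. The blind forecast that the dimethylcarbamoyl member would have the lower barrier holds: the barrier in electronic energy above the separated molecules at ωB97M-V/def2-TZVP//B3LYP-D3(BJ)/def2-SVP in the gas phase for the dimethylcarbamoyl member, 13.4 kcal/mol, is lower than that for the cyclopropyl member, 18.8 kcal/mol. Next, the size of that gap. The blind forecast of 3.0 kcal/mol for the gap by which the dimethylcarbamoyl member would lie below the other, both barriers taken in electronic energy above the separated molecules at ωB97M-V/def2-TZVP//B3LYP-D3(BJ)/def2-SVP in the gas phase, came out 2.4 kcal/mol too small. Across the pair, the barrier in electronic energy above the separated molecules at ωB97M-V/def2-TZVP//B3LYP-D3(BJ)/def2-SVP in the gas phase of the dimethylcarbamoyl member lies 5.4 kcal/mol below that of the cyclopropyl member.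

A barrier leaves the geometry open, and what has to be known now is how the bonds stand at the transition state. The varied group stands on C9. The bond to ask about next is O4-C9. How long is it in each member? O4-C9 at the transition state of the cyclopropyl member, 2.36 Å, is longer than that bond at the transition state of the dimethylcarbamoyl member, 2.31 Å. And C1-C5, the other new bond, at the methylene end? C1-C5 at the transition state of the cyclopropyl member, 2.11 Å, is longer than that bond at the transition state of the dimethylcarbamoyl member, 2.06 Å.

How far has each bond come, then? The bond orders are of Wiberg's kind, in the IAO basis, at B3LYP-D3(BJ)/def2-SVP. C1-C5 is further along than O4-C9 at the transition state of the dimethylcarbamoyl member. And between the members? The two members are about the same in the share of its change in bond order that C1-C5 has made and the share of its change in bond order that O4-C9 has made, all at the transition state. Where on the path do the two saddle points stand? The transition state is early in both members.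

Where does the step end, once the ring is closed? The reaction energy in electronic energy between the separate, relaxed molecules of the two sides at ωB97M-V/def2-TZVP//B3LYP-D3(BJ)/def2-SVP in the gas phase for the cyclopropyl member, -36.9 kcal/mol, is higher than that for the dimethylcarbamoyl member, -38.2 kcal/mol. What do the same two structures give with the method that optimised them? The barrier in electronic energy above the separated molecules at B3LYP-D3(BJ)/def2-SVP in the gas phase for the cyclopropyl member, 7.7 kcal/mol, is higher than that for the dimethylcarbamoyl member, 1.2 kcal/mol.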